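Notes to self on this step. Bonds that change in `CC(C)[C:2]1=[CH:9][C@H:1](C)[C:7](=[O:6])[CH2:8]1>>CC(C)[C:2](/[CH:9]=[CH:1]/C)=[CH2:8].[C-:7]#[O+:6]`: C1-C7 and C8-C7 break, C1-C9 and C2-C8 rise to double bonds, C9-C2 drops to a single bond, and C7-O6 goes from the double bond of a ketone to the triple bond of carbon monoxide. Nothing forms between atoms that were unbonded, so all the change runs along bonds already present.

Start with the reactant. `CC(C)[C:2]1=[CH:9][C@H:1](C)[C:7](=[O:6])[CH2:8]1` is a five-membered ring: C2, C9, C1, C7, C8 and back to C2. C7 is the carbonyl carbon, with O6 on it, and its two ring neighbours are C1 and C8. C1 carries a methyl group and one hydrogen and is the stereocentre. C8 is a methylene. C2 carries the isopropyl group and is doubly bonded to C9, which has one hydrogen. The ring double bond is therefore cut off from the carbonyl on both sides, by C1 on one and C8 on the other.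

Now take C7 and O6 out. Cutting C1-C7 and C8-C7 opens the ring and leaves a chain of four carbons, running C8, C2, C9, C1, with a free valence at each end. Redrawing that chain with every carbon at four bonds puts double bonds at C2-C8 and C1-C9 and a single bond at C9-C2. That is the diene `[CH2:8]=[C:2](/[CH:9]=[CH:1]/C)C(C)C`. No hydrogen moves: C8 stays a methylene, and C1 and C9 keep one hydrogen each. The isopropyl group stays on C2, and the methyl group stays on C1. C1 is a stereocentre in the reactant and none in the product, where the C1-C9 double bond is drawn trans. C7 and O6 depart as `[C-:7]#[O+:6]`, drawn with a formal minus on C7 and a formal plus on O6. One molecule goes in, two come out.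

How high is the saddle point between the ketone and these two products?

No structure was relaxed in a solvent: each number there rests on single points at the gas-phase geometries and is set against the gas phase; energies are electronic, at B3LYP-D3(BJ)/def2-SVP, the barrier counted from the minimum at the reactant end of the path; 0.5 kcal/mol or less counts as about the same. For this extrusion the calculation finds a barrier of 52.7 kcal/mol in the gas phase. With the conductor-like model, acetonitrile raises the barrier by 1.9 kcal/mol; toluene raises it by 1.1 kcal/mol. With SMD, acetonitrile raises the barrier by 3.3 kcal/mol; toluene raises it by 2.6 kcal/mol. For toluene SMD leaves the barrier 1.5 kcal/mol above the conductor-like model's, the larger of the two gaps between the models. The charges are IAO charges. The labelled atoms are the ring atoms C1, C2, C7, C8 and C9 plus the carbonyl oxygen O6, and the bonds that change at them are C1-C7 and C8-C7, which break, C1-C9 and C2-C8, which rise to double bonds, C9-C2, which drops to a single bond, and C7-O6, drawn double in the ketone and triple in carbon monoxide. Signs aside, the labelled atoms bear 0.39 e less charge at the transition state than at the reactant end of the path. In every 100 steps computed alike whose labelled atoms bear over 0.10 e less charge, signs aside, at the transition state, acetonitrile in the conductor-like model lowers the barrier in 31, raises it in 33 and leaves it about the same in 36: this step belongs to the 33 with the higher barrier; in SMD acetonitrile raises this step's barrier.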